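`C[c:10]1[n:11][n:1][cH:7][n:5][n:3]1.CC(=O)N[CH:6]=[CH2:8]>>CC(=O)N[C@@H:6]1[C@:10]2(C)[N:11]=[N:1][C@@H:7]([N:5]=[N:3]2)[CH2:8]1`

`C[c:10]1[n:11][n:1][cH:7][n:5][n:3]1.[CH2:6]=[CH2:8]>>C[C@@:10]12[N:11]=[N:1][C@@H:7]([N:5]=[N:3]1)[CH2:8][CH2:6]2`

One class holds both reactions shown: taken from left to right as drawn, either one is a Diels-Alder reaction of an azine with an alkene or allene.

The single change between the two drawings sits on C6: the acetamido member has an acetamido group there, joined through its nitrogen, and the hydrogen member has a plain hydrogen in that place. The left-hand side of each reaction holds two molecules. One is shared by both members: a six-membered ring of four nitrogens and two carbons, with a methyl group on C10 and a hydrogen on C7. The other is the alkene, with its double bond C6-C8. The right-hand side of each reaction holds one molecule, a cage in which C10 and C7 are linked by three bridges of two atoms each: N11 and N1, N3 and N5, C6 and C8. The new bonds are C10-C6 and C7-C8. No bond is lost outright. C6-C8 drops to a single bond. N3-N5 rises to a double bond, and N11-N1 rises to a double bond. C10-N3, C10-N11, N5-C7 and N1-C7 each drop to a single bond. The acetamido group stands directly on C6 on both sides of its reaction, on an atom whose bonds change; on the right-hand side, that atom is bonded to C10 and C8.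

Both reaction energies are defined alike: the difference between the separate, relaxed molecules of the two sides, with the left-hand side subtracted; lower means further towards the negative; at 1.0 kcal/mol or less apart, two reaction energies are too close to call; what is compared throughout is the electronic reaction energy in the gas phase; the four numbers rest on the structures optimised at B3LYP-D3(BJ)/def2-SVP.

Taken at B3LYP-D3(BJ)/def2-SVP, the reaction energy is -19.1 kcal/mol in the acetamido member's case and -24.9 kcal/mol in the hydrogen member's; the difference comes to 5.8 kcal/mol, and the lower value belongs to the hydrogen member.

The acetamido member's reaction energy at B3LYP-D3(BJ)/def2-TZVP amounts to -14.0 kcal/mol, the hydrogen member's to -20.2 kcal/mol; the difference comes to 6.2 kcal/mol, and the lower value belongs to the hydrogen member.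

The difference, the hydrogen member's reaction energy less the acetamido member's, is what a formal exchange would cost or give: the hydrogen member's reaction forwards together with the acetamido member's backwards.

Between B3LYP-D3(BJ)/def2-SVP and B3LYP-D3(BJ)/def2-TZVP the shifts in reaction energy are +5.1 kcal/mol for the acetamido member, +4.7 kcal/mol for the hydrogen member; that takes the difference from -5.8 kcal/mol to -6.2 kcal/mol: a change of 0.4 kcal/mol.

Within the class (319 counted pairs from 277 reactions), this change of level shifts a reaction energy by 5.9 kcal/mol and the difference within a pair by 0.6 kcal/mol, median sizes; in eight pairs out of ten the difference changes by at most 1.2 kcal/mol; a lower member is named at B3LYP-D3(BJ)/def2-SVP in 233 pairs; at B3LYP-D3(BJ)/def2-TZVP that member stays lower in 206, gives way in none, and the call is too close in 27; this pair is one of the pairs counted for the class.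

Looking ahead to the next pair of this class, the difference at B3LYP-D3(BJ)/def2-TZVP can be put equal to the one at B3LYP-D3(BJ)/def2-SVP, a rule that is off by 1.2 kcal/mol or less eight times out of ten; in 206 of the 233 ranked pairs the lower member stays the same; single reaction energies are shifted at least twice as much, 5.9 kcal/mol against 0.6 kcal/mol in the median; whether either level is right in itself, these counts do not say.

Held against that rule, this pair's difference changes by 0.4 kcal/mol, within the rule's 1.2 kcal/mol; and the hydrogen member keeps the lower reaction energy from B3LYP-D3(BJ)/def2-SVP to B3LYP-D3(BJ)/def2-TZVP.

How often such an estimate holds was counted on some computed cases of the class; for further cases it may hold less often.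

B3LYP-D3(BJ)/def2-TZVP puts the reaction energies too high: on the same geometries ωB97M-V/def2-TZVP gives -22.9 kcal/mol for the acetamido member and -27.8 kcal/mol for the hydrogen member.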